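`C[C:8](=[O:2])/[C:3](O)=[C:9](\C)N`

Which bonds have to be made and broken among O2, C3, C8 and C9 in `C[C:8](=[O:2])/[C:3](O)=[C:9](\C)N>>C[C:8]1=[C:3](O)[C:9](C)(N)[O:2]1`? The bonds that change in this step: a carbon-oxygen bond forms, a carbon-carbon single bond becomes a double bond, a carbon-carbon double bond becomes a single bond and a carbon-oxygen double bond becomes a single bond; the members of its class, steps that start from one molecule, drawn from a public data set and recomputed here, share this pattern. The class takes in which changing bonds share an atom and leaves out all else in a structure; in size the members go up to 8 non-hydrogen atoms. The bond to be made is C9-O2; no bond breaks outright, and the other three changes are changes of order. The reactant is one open-chain molecule in which C8 is joined to C3 and C3 to C9. C8 is a ketone carbon, carrying a methyl group and double-bonded to O2. C3 carries a hydroxyl group and is double-bonded to C9. C9 carries a methyl group and an amino group. C9-O2 forms, joining the ketone oxygen to the carbon that bears the amino group. C3-C9 drops to a single bond, C3-C8 rises to a double bond, and C8-O2 drops to a single bond. At the saddle point the reacting atoms form a ring of four atoms. New in the product is a ring closed through O2: C9 now bears oxygen, nitrogen, a methyl group and C3, while C8 and C3 carry their methyl and hydroxyl groups on the new double bond. Measured from the minimum at the reactant end of the path, the two barriers share one level, B3LYP-D3(BJ)/def2-SVP in the gas phase, which also gave geometries and harmonic frequencies; in this class one molecule passes through the saddle point. The energy that vibrations keep at absolute zero, the zero-point energy, differs between starting point and saddle point: that difference is added to the electronic barrier. For this step the calculation gives 41.2 kcal/mol in electronic energy and 40.9 kcal/mol with zero-point energy: its correction is -0.3 kcal/mol. -0.9 kcal/mol is the median correction over 108 of the class's steps, and -1.6 kcal/mol to -0.3 kcal/mol holds four in five of them; the step told here lies at the upper end of that range. For a further step of the class: its electronic barrier less 0.9 kcal/mol, margin 0.7 kcal/mol: enough in at least four of five counted steps. For this step the median correction gives 40.3 kcal/mol, the computed barrier 40.9 kcal/mol: a gap of 0.6 kcal/mol, inside the margin.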